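`CCC(=O)[C:9]1=[CH:4][O:5][C:6]1(C)C>>CCC(=O)[C:9]([CH:4]=[O:5])=[C:6](C)C`

`C[C:6]1(C)[O:5][CH:4]=[C:9]1c1ccc(F)cc1>>C[C:6](C)=[C:9](c1ccc(F)cc1)[CH:4]=[O:5]`

The pair shown is made of two reactions of a single class: from left to right as drawn, a four-electron ring opening of a 2H-oxete each time.

The one change between the two: the group on C9 is propanoyl in the propanoyl member and 4-fluorophenyl in the 4-fluorophenyl member. Propanoyl joins C9 through its carbonyl carbon, 4-fluorophenyl through a carbon of the benzene ring, with the fluorine across that ring from the point of attachment. Left-hand side, both members: a four-membered ring with one oxygen in it. Going round, the ring runs C9, C4, O5, C6 and back to C9, and C6 carries two methyl groups. Right-hand side, both members: that ring is gone and C4 is an aldehyde carbon. Bond by bond, the same for both: O5-C6 breaks; C4-C9 drops to a single bond; O5-C4 rises to a double bond; C9-C6 rises to a double bond. The group stands on C9 on both sides, and C9 is itself an atom whose bonds change, so the group sits directly on such an atom; C4 and C6 are next to C9, and O5 is two bonds off. On the right-hand side of the propanoyl member, C9 bears two carbonyl carbons: C4 and that of the propanoyl group. On the right-hand side of the 4-fluorophenyl member, C9 bears C4 and a carbon of the benzene ring.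

The reaction energies compared are electronic ones, from the single level B3LYP-D3(BJ)/def2-SVP; reactants and products keep their gas-phase structures, and the solvent model is applied to these in a single-point calculation; both reaction energies are defined alike: the difference between the reactant and the product, each at its lowest located minimum, with the left-hand side subtracted; which member has the lower, that is the more negative, reaction energy is said only for differences above 1.0 kcal/mol. For the reaction energy in the gas phase the calculation returns -16.0 kcal/mol for the propanoyl member and -19.3 kcal/mol for the 4-fluorophenyl member: the 4-fluorophenyl member is lower in reaction energy by 3.3 kcal/mol. Taken in a conductor-like polarizable continuum model of toluene, the reaction energy is -16.5 kcal/mol in the propanoyl member's case and -19.4 kcal/mol in the 4-fluorophenyl member's; the two differ by 2.9 kcal/mol, with the 4-fluorophenyl member the lower. Run the 4-fluorophenyl member's reaction forwards and the propanoyl member's backwards, on paper: the energy of that exchange is the 4-fluorophenyl member's reaction energy less the propanoyl member's. The propanoyl member's reaction energy shifts by -0.5 kcal/mol between the gas phase and the conductor-like model of toluene; the 4-fluorophenyl member's shifts by -0.1 kcal/mol; the difference reads -3.3 kcal/mol in the gas phase and -2.9 kcal/mol in the conductor-like model of toluene and so changes by 0.4 kcal/mol. The count for this class covers 368 pairs built from 264 reactions: a pair's difference changes by a median of 0.3 kcal/mol, against 0.5 kcal/mol for a reaction energy alone, both as sizes; in eight pairs out of ten the change is 0.6 kcal/mol or less; 303 pairs can be ranked in the gas phase, and in the conductor-like model of toluene the ranking is unchanged in 295, reversed in none and lost, as too close, in 8; this pair was itself counted. On a further pair from this class, the difference in the gas phase is kept as the estimate in the conductor-like model of toluene, with 0.6 kcal/mol either way covering eight cases out of ten; the lower member stays the lower in 295 of 303 pairs that can be ranked; the 0.3 kcal/mol of a difference compares with 0.5 kcal/mol for a reaction energy on its own: larger, though not double; whether the continuum model is right in itself, these counts do not say. This pair's own difference changes by 0.4 kcal/mol between the two settings, within the rule's 0.6 kcal/mol; in the gas phase as in the conductor-like model of toluene, the lower reaction energy belongs to the 4-fluorophenyl member.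

How often such an estimate holds was counted on some computed cases of the class; for further cases it may hold less often.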